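`CC(C)[C:2]#[N+:9][O-:6].CO[C:4]#[CH:3]>>CO[c:4]1[c:2](C(C)C)[n:9][o:6][cH:3]1`

`CC(C)[C:2]#[N+:9][O-:6].COC[C:4]#[CH:3]>>COC[c:4]1[c:2](C(C)C)[n:9][o:6][cH:3]1`

The pair shown is made of two reactions of a single class: from left to right as drawn, a 1,3-dipolar cycloaddition of a nitrile oxide to an alkyne each time.

In the methoxy member and the methoxymethyl member alike, the left-hand side holds the same nitrile oxide: C2 carries an isopropyl group and is triply bonded to N9, and O6 stands on N9, with the positive formal charge on N9 and the negative one on O6. Beside it stands a terminal alkyne, with C4 triply bonded to C3 and a hydrogen on C3. The right-hand side of each reaction is a single molecule without formal charges, built on a five-membered ring of C2, N9, O6, C3 and C4. Two bonds are new there: C2-C4 and O6-C3. No link between two atoms is gone: C2-N9 and C4-C3, triple on the left-hand side, are double bonds in the ring. The one group changed is the substituent on C4. In the methoxy member, the oxygen of the methoxy group is bonded directly to C4. In the methoxymethyl member, the methylene carbon of the methoxymethyl group is bonded to C4, and the oxygen stands one atom further off. On both sides of each reaction the group is attached to C4, an atom whose bonds change; in the ring, C4 is next to C2 and C3.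

Reactants and products keep their gas-phase structures, and the solvent model is applied to these in a single-point calculation; the level B3LYP-D3(BJ)/def2-SVP and electronic energy are common to the four reaction energies; lower means further towards the negative; at 1.0 kcal/mol or less apart, two reaction energies are too close to call; either member's reaction energy is a difference between the separate, relaxed molecules of the two sides: right-hand side less left-hand side. The methoxy member's reaction energy in the gas phase amounts to -85.3 kcal/mol, the methoxymethyl member's to -83.3 kcal/mol; the two differ by 2.0 kcal/mol, with the methoxy member the lower. For the reaction energy in a conductor-like polarizable continuum model of acetonitrile the calculation returns -82.6 kcal/mol for the methoxy member and -80.7 kcal/mol for the methoxymethyl member: a difference of 1.9 kcal/mol, and the methoxy member lies lower. The difference, the methoxymethyl member's reaction energy less the methoxy member's, is itself a reaction energy: that of a formal exchange, the methoxymethyl member's reaction run forwards and the methoxy member's run backwards. On going from the gas phase to the conductor-like model of acetonitrile the reaction energy of the methoxy member shifts by +2.7 kcal/mol, the one of the methoxymethyl member by +2.6 kcal/mol; the difference was +2.0 kcal/mol and becomes +1.9 kcal/mol: a change of 0.1 kcal/mol. For 101 pairs from 82 reactions of the class, a reaction energy shifts by 2.1 kcal/mol in the median, a difference by 0.4 kcal/mol (sizes only); eight in ten differences change by 0.9 kcal/mol at most; for the 61 pairs that can be ranked in the gas phase, the ranking in the conductor-like model of acetonitrile is the same in 55, reversed in none and too close to call in 6; this pair is part of that count. Given a further pair from this class, the difference in the gas phase serves as the estimate in the conductor-like model of acetonitrile, to within 0.9 kcal/mol eight times out of ten; of the 61 ranked pairs the ranking survives in 55; single reaction energies are shifted at least twice as much, 2.1 kcal/mol against 0.4 kcal/mol in the median; agreement between the two settings is counted; the accuracy of the continuum model is a separate matter. Carried over unchanged, this pair's difference would be off by 0.1 kcal/mol, within the 0.9 kcal/mol allowed; the ranking is the same both times: the methoxy member lies lower in the gas phase and in the conductor-like model of acetonitrile.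

How often such an estimate holds was counted on some computed cases of the class; for further cases it may hold less often.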